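To the forecaster, the drawn structures first suggested a fragmentation through a small ring. The starting material is `C[C@H:7]([C:3]#N)[C@H:5](N)[CH:2]=O`, a short chain in which C7 carries a methyl group and the cyano carbon C3, while its neighbour C5 carries an amino group and the formyl carbon C2. The products are the enamine `C/[CH:7]=[CH:5]/N` and the small fragment `N#[C:3][CH:2]=O`. Reading one side against the other, C5-C2 breaks, C7-C3 breaks, and C2-C3 forms as a new bond, while C5-C7 rises to a double bond. The formyl group and the cyano group therefore leave the chain joined to one another. The four reacting atoms C7, C3, C2 and C5 make up a ring of four atoms at the transition state.

The forecaster reasoned that a thermal reorganisation of bonds through so small a ring has no good orbital match, so that the climb should be costly even when the atoms cooperate. It thought that the substituents would give only limited help. The amino group on C5 was expected to push electrons toward C5 as the formyl carbon departs, which should ease that cleavage somewhat. The forecaster pictured the cyano carbon as slim enough to bridge from C7 to C2, and it thought the formyl carbon would be a willing partner for the new bond. The forecaster judged the methyl group on C7 to be a spectator. Against these helps the forecaster reasoned that two carbon-carbon single bonds would be given up for one new single bond and a pi bond, so the barrier should still be large.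

On geometry, the forecaster expected both breaking bonds to be stretched to a like degree. It reasoned that C5-C2 would be stretched a little less than C7-C3, because amino donation should make its cleavage easier. With the new bond only partly made and both cleavages roughly midway, the forecaster concluded that the saddle point should lie near the middle of the path.

Now to the optimised saddle point, starting with the bond from the chain to the formyl carbon. In the starting material the calculation has a C5-C2 distance of 1.53 Å at the reactant end of the path. At the top of the path the structure shows a C5-C2 distance of 1.73 Å at the transition state. For this bond, the forecast of 2.15 Å for C5-C2 is 0.42 Å longer than the calculated value.

The bond to the cyano carbon comes next. It starts from a C7-C3 distance of 1.47 Å at the reactant end of the path, and the saddle point has a C7-C3 distance of 2.10 Å at the transition state. The forecast of 2.20 Å for C7-C3 is 0.10 Å longer than the calculated value and counts as a hit. The new bond between the two departing carbons appears with a C2-C3 distance of 1.82 Å, on its way to a C2-C3 distance of 1.47 Å at the product end of the path.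

How far has each bond come at that point? A word on definitions: by bond order is meant the Wiberg bond order in the IAO basis, by charge the IAO charge, at B3LYP-D3(BJ)/def2-SVP. Counted this way, C7-C3 stands at 72% of its change in bond order at the transition state, and C2-C3 stands at 55% of its change in bond order. For the remaining bond, C5-C2 stands at 33% of its change in bond order. By both length and bond order, the two breaking bonds are stretched less evenly than the forecaster expected. The backbone bond that becomes the alkene shows a bond order of 1.17 for C5-C7. Over the set, the three forming and breaking bonds have made 53% of their change in bond order on average. As to where the saddle point lies on the path, the blind forecast that the transition state would be central holds: the transition state is central.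

The motion across the top is marked by a single imaginary frequency of 885i cm-1, and along the path the bonds change in one stage.

What remains is the height of the climb. As a convention for the energies, the level is ωB97M-V/def2-TZVP//B3LYP-D3(BJ)/def2-SVP in the gas phase and the energies are given in electronic energy, unless something else is named; a barrier is counted from the minimum at the reactant end of the path. The fragmentation comes out with a reaction energy of 25.6 kcal/mol in electronic energy between the minima at the two ends of the path at ωB97M-V/def2-TZVP//B3LYP-D3(BJ)/def2-SVP in the gas phase. Getting over the four-atom ring takes an 80.0 kcal/mol barrier in electronic energy above the minimum at the reactant end of the path at ωB97M-V/def2-TZVP//B3LYP-D3(BJ)/def2-SVP in the gas phase. Set against this number, the blind forecast of 57.0 kcal/mol for the barrier in electronic energy above the minimum at the reactant end of the path at ωB97M-V/def2-TZVP//B3LYP-D3(BJ)/def2-SVP in the gas phase lies 23.0 kcal/mol under the calculated value.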